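You want the bonds that have to be made and broken, named by their atom labels. Read them off the step: `C/[CH:8]=[CH:3]/[CH:7]=[CH:9]\[C:5](C1CCC1)=[C:6]=O>>C[C@H:8]1[CH:3]=[CH:7][CH:9]=[C:5](C2CCC2)[C:6]1=O`. As drawn, from left to right, this step is a six-electron ring closure of a dienylketene to a cyclohexa-2,4-dienone.

What stands on the left? An open-chain ketene: C6 is doubly bonded to the oxygen and to C5, and the chain runs on from C5 through C9, C7 and C3 to C8. What stands on the right? A six-membered carbon ring with a ketone at C6, holding the ring atoms C6, C5, C9, C7, C3 and C8.

Which bond is new on the product side? C6-C8 forms, and this closes the ring. Which bonds are gone? No bond breaks outright, but three double bonds are gone as such: C6-C5 drops to a single bond, C9-C7 drops to a single bond, and C3-C8 drops to a single bond. Where do the new double bonds lie? C5-C9 rises to a double bond, and C7-C3 rises to a double bond.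

What do the atoms at the new bond carry? C8 bears a hydrogen and a methyl group, and the product is drawn with a defined configuration at C8. C6 bears no hydrogen, and its neighbour C5 bears a cyclobutyl ring.

The geometries come from B3LYP-D3(BJ)/def2-SVP and stay the same at both levels; the energies are electronic, in the gas phase; each reaction energy is taken between the reactant and the product, each at its lowest located minimum. This step's reaction energy is -26.3 kcal/mol at M06-2X/def2-TZVP and -28.7 kcal/mol at ωB97M-V/def2-TZVP; the shift is -2.4 kcal/mol. Within the class, over 127 counted steps, shifts run from -3.1 kcal/mol to -1.8 kcal/mol in eight cases of ten, with a median of -2.3 kcal/mol; among those counted, this step lies inside that span. Given a further step of the class, the class's rule gives its reaction energy at ωB97M-V/def2-TZVP as the one at M06-2X/def2-TZVP less 2.3 kcal/mol, usually to within 0.8 kcal/mol, that span's farthest reach from its median; it is the shift's spread that the margin measures: how near either level comes to the true value is another matter. This step by the rule: -26.3 kcal/mol less 2.3 kcal/mol comes to -28.6 kcal/mol; the calculation at ωB97M-V/def2-TZVP has -28.7 kcal/mol, a gap of 0.1 kcal/mol, inside the margin.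

How often such an estimate holds was counted on some computed cases of the class; for further cases it may hold less often.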